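I start with the ring of atoms in which the bonds change, and I want the reaction in front of me: `C[C:1]([CH:8]=[CH2:9])=[CH2:2].Fc1ccc(C[CH:4]=[O:6])cc1>>C[C:1]1=[CH:8][CH2:9][O:6][C@@H:4](Cc2ccc(F)cc2)[CH2:2]1`. At the saddle point the reacting atoms form a ring of six: C2, C1, C8, C9, O6 and C4. Its shape is exo.

Now I read the structures. On the left stands a chain of four carbons: C2, C1, C8 and C9. It has double bonds at C2-C1 and C8-C9. C1 carries a methyl group. The other molecule is an aldehyde. C4 is its carbonyl carbon, O6 its oxygen, and a methylene joins C4 to the fluorinated benzene ring.

I go through the bonds. Two bonds form: C2-C4 and C9-O6. C2-C1 drops to a single bond. C8-C9 drops to a single bond. C4-O6 drops to a single bond. C1-C8 rises to a double bond. On the right I count a six-membered ring with O6 in it, and the methyl group stays on C1. C4 is now a stereocentre.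

As drawn, from left to right, this step is a hetero-Diels-Alder reaction of a diene with a heterodienophile.

Good. Now the levels. The saddle point and the minima on both sides were optimised at B3LYP-D3(BJ)/def2-SVP. Every other level is a single point on those geometries. I put my questions down. How high is the barrier at the geometry's own level? What does each single point give? How far does each stand from the geometry's own number?

I need the convention for the energies. The setting, unless another is named: electronic energy, B3LYP-D3(BJ)/def2-SVP, the gas phase, with a barrier measured from the separated molecules.

I begin at home. The calculation gives a barrier of 17.8 kcal/mol at B3LYP-D3(BJ)/def2-SVP in the gas phase, in electronic energy, above the separated molecules.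

Next I take the single points, one by one. The first of them yields a barrier of 24.7 kcal/mol at M06-2X/def2-TZVP//B3LYP-D3(BJ)/def2-SVP in the gas phase, in electronic energy, above the separated molecules. I move on to another functional, with the basis set unchanged, and find a barrier of 24.2 kcal/mol at ωB97M-V/def2-TZVP//B3LYP-D3(BJ)/def2-SVP in the gas phase, in electronic energy, above the separated molecules. The last single point brings the basis set of the geometry back, and with it comes a barrier of 21.0 kcal/mol at ωB97X-D/def2-SVP//B3LYP-D3(BJ)/def2-SVP in the gas phase, in electronic energy, above the separated molecules.

Now the whole step, from one side of the arrow to the other. I keep the same order. At home I have a -29.4 kcal/mol reaction energy at B3LYP-D3(BJ)/def2-SVP in the gas phase, in electronic energy, between the separate, relaxed molecules of the two sides. The next entry is a -29.0 kcal/mol reaction energy at M06-2X/def2-TZVP//B3LYP-D3(BJ)/def2-SVP in the gas phase, in electronic energy, between the separate, relaxed molecules of the two sides. After that I note a -29.0 kcal/mol reaction energy at ωB97M-V/def2-TZVP//B3LYP-D3(BJ)/def2-SVP in the gas phase, in electronic energy, between the separate, relaxed molecules of the two sides. The last entry is a -35.0 kcal/mol reaction energy at ωB97X-D/def2-SVP//B3LYP-D3(BJ)/def2-SVP in the gas phase, in electronic energy, between the separate, relaxed molecules of the two sides.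

That leaves my third question. I go back to the barriers and set each single point against the geometry's own level. In electronic energy in the gas phase, the change from B3LYP-D3(BJ)/def2-SVP to M06-2X/def2-TZVP//B3LYP-D3(BJ)/def2-SVP raises the barrier, counted from the separated molecules, by 6.9 kcal/mol. I take the second single point now. In electronic energy in the gas phase, the change from B3LYP-D3(BJ)/def2-SVP to ωB97M-V/def2-TZVP//B3LYP-D3(BJ)/def2-SVP raises the barrier, counted from the separated molecules, by 6.4 kcal/mol. One remains. In electronic energy in the gas phase, the change from B3LYP-D3(BJ)/def2-SVP to ωB97X-D/def2-SVP//B3LYP-D3(BJ)/def2-SVP raises the barrier, counted from the separated molecules, by 3.2 kcal/mol.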